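Let us start with what you can read off the drawing: `O=[C:2]=[CH2:8].ClC=[C:7]=[O:3]>>O=[C:2]1[CH2:8]/[C:7](=C\Cl)[O:3]1`. What sits on the reacting atoms? On the left, C2 carries a doubly bonded oxygen and is doubly bonded to C8, a methylene end. In the second molecule, C7 is doubly bonded to O3, and its other neighbour is a carbon bearing the chlorine and one hydrogen. Which bonds have to change? C8-C7 forms and C2-O3 forms, which closes a four-membered ring of C2, C8, C7 and O3. C8-C2 drops to a single bond, and C7-O3 drops to a single bond. The doubly bonded oxygen on C2 stays where it is, and the chlorine-bearing carbon ends up outside the ring.

As drawn, from left to right, this step is a [2+2] cycloaddition of two ketenes to a 4-alkylidene beta-lactone (the diketene type).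

The saddle point and the minima on both sides were optimised at B3LYP-D3(BJ)/def2-SVP, and every other level you meet here is a single point on those geometries. So what should you ask? How high is the barrier, and how far does that number differ from level to level? What does the reaction energy come to at each level?

One convention for all that comes: energies are given in electronic energy at B3LYP-D3(BJ)/def2-SVP in the gas phase, unless something else is named, and a barrier is counted from the separated molecules. At the geometry's own level, the step faces a 12.7 kcal/mol barrier in electronic energy above the separated molecules at B3LYP-D3(BJ)/def2-SVP in the gas phase. Now the single points, one level at a time. The step then shows a 14.3 kcal/mol barrier in electronic energy above the separated molecules at M06-2X/6-311+G(d,p)//B3LYP-D3(BJ)/def2-SVP in the gas phase. The remaining level gives it a 9.1 kcal/mol barrier in electronic energy above the separated molecules at PBE0-D3(BJ)/def2-SVP//B3LYP-D3(BJ)/def2-SVP in the gas phase.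

Now turn from the saddle point to the two ends of the step. The geometry's own level yields a reaction energy in electronic energy between the separate, relaxed molecules of the two sides at B3LYP-D3(BJ)/def2-SVP in the gas phase that comes to -33.4 kcal/mol. Taking the levels in the same order, you next have a reaction energy in electronic energy between the separate, relaxed molecules of the two sides at M06-2X/6-311+G(d,p)//B3LYP-D3(BJ)/def2-SVP in the gas phase that comes to -32.1 kcal/mol. The remaining level yields a reaction energy in electronic energy between the separate, relaxed molecules of the two sides at PBE0-D3(BJ)/def2-SVP//B3LYP-D3(BJ)/def2-SVP in the gas phase that comes to -41.3 kcal/mol.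

How far does each single point stand from the geometry's own level? Go back to the barrier and keep the same order. In electronic energy in the gas phase, the change from B3LYP-D3(BJ)/def2-SVP to M06-2X/6-311+G(d,p)//B3LYP-D3(BJ)/def2-SVP raises the barrier, counted from the separated molecules, by 1.6 kcal/mol. Then comes the remaining level: in electronic energy in the gas phase, the change from B3LYP-D3(BJ)/def2-SVP to PBE0-D3(BJ)/def2-SVP//B3LYP-D3(BJ)/def2-SVP lowers the barrier, counted from the separated molecules, by 3.6 kcal/mol.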